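Given `C[N:2]([N:4]=O)[CH:3](C)[CH2:9]C>>C/[N:2]=[CH:3]\C.C[CH2:9][N:4]=O`, where C9-N4 has to be made and C3-C9 and N2-N4 have to be broken, how high is the barrier, and what margin goes with a further step of the class? A class here gathers steps in which the same bonds change; in this step a carbon-nitrogen bond forms, a carbon-carbon bond breaks, a nitrogen-nitrogen bond breaks and a carbon-nitrogen single bond becomes a double bond; its fellow members are steps that start from one molecule, from a public data set, recomputed here. Of a structure only the changing bonds, and which of them have an atom in common, decide on membership; 9 non-hydrogen atoms is the largest member's size.

The reactant, `C[CH2:9][CH:3](C)[N:2](C)[N:4]=O`, is a nitrosamine. N2 carries three groups: a methyl group, the nitroso group through N4, and a sec-butyl group through C3. C3 bears one hydrogen, a methyl group and the methylene carbon C9, and C9 carries a methyl group of its own. N4 is doubly bonded to oxygen and singly bonded to N2. All of the species are drawn uncharged. In the step, C9-N4 forms, C3-C9 breaks, N2-N4 breaks and C3-N2 rises to a double bond. At the saddle point the reacting atoms C3, N2, N4 and C9 form a ring of four atoms. One molecule gives two. One product, `C/[CH:3]=[N:2]\C`, is an imine, in which N2 bears a methyl group beside its double bond and C3 bears one hydrogen and a methyl group. The other, `C[CH2:9][N:4]=O`, is nitrosoethane, in which N4 now bears C9.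

B3LYP-D3(BJ)/def2-SVP, gas phase, for energies, geometries and harmonic frequencies alike; in this class one molecule passes through the saddle point, and both barriers count from the minimum at the reactant end of the path. Zero-point energy is what a molecule's vibrations keep at absolute zero; a barrier takes in its change from starting point to saddle point. The electronic barrier of this step, 86.3 kcal/mol, becomes 82.9 kcal/mol with zero-point energy: the correction amounts to -3.4 kcal/mol. Counted over 55 of the class's steps, the correction has a median of -3.0 kcal/mol; the middle four fifths reach from -3.9 kcal/mol to -1.9 kcal/mol; the step told here lies inside that range. With 3.0 kcal/mol taken off, the electronic barrier met the barrier with zero-point energy within 1.1 kcal/mol in at least four of five counted steps; the same serves for a further step of the class. The rule's answer for this step is 83.3 kcal/mol, the calculated barrier 82.9 kcal/mol; they part by 0.4 kcal/mol: inside the margin.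

How often such an estimate holds was counted on some computed cases of the class; for further cases it may hold less often.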